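`c1cc(C(Nc2ccc(C)c(c2)N2Cc3cnc(O[C@H]4C[CH2:5][N:7]([CH2:1]4)[C:3]([O:6][C:2](C)(C)C)=[O:4])nc3N(C2=O)C)=O)cc(c1)C(F)(F)F`

The carbonyl oxygen O4 and the tert-butoxy oxygen O6 both sit on C3, and the ring methylenes C5 and C1 both sit on N7. Here is the whole molecule.

`c1cc(C(Nc2ccc(C)c(c2)N2Cc3cnc(O[C@H]4C[CH2:5][N:7]([CH2:1]4)[C:3]([O:6][C:2](C)(C)C)=[O:4])nc3N(C2=O)C)=O)cc(c1)C(F)(F)F`

You asked: how high is the barrier to turning about C3-N7? What happens here is a turn about the carbon-nitrogen bond of a carbamate. The fused pyrimidine unit joins the pyrrolidine ring through an oxygen on the carbon bonded to C1. Energies and geometries were obtained with a neural network potential named OrbMol v2.

The forecaster saw the lone pair of N7 donating into the carbonyl at C3, which gave the bond partial double character and held the nitrogen nearly planar, and it reasoned that turning would remove this donation and leave a mostly electronic barrier. It judged that O6 also donated into C3 and competed with the nitrogen, which placed a carbamate below an amide. It considered the ring nitrogen fairly good at conjugating and noted that its two ring carbons were tied back, which limited steric strain. It added that an isolated molecule had nothing around it to stabilise the more polar planar form, which trimmed the barrier a little, and it pictured the nitrogen pyramidalising at the saddle point. For the end forms it saw only C5 and C1 exchanging places, with the aryloxy group one atom removed from the nitrogen and pointing away from the carbamate, and it therefore took them as almost equal in energy, the final form perhaps a shade higher. It also reasoned that lost conjugation would stretch C3-N7 at the saddle.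

Now to the calculation. Counting starts at the starting form, with gas-phase electronic energy. The turn costs a climb of 15.5 kcal/mol to the saddle point. The path started from one initial conformer. The forecast of 15.5 kcal/mol for the barrier met the computed value. That leaves 14.5 kcal/mol for the reverse step, and counted from the start, the final form is 1.0 kcal/mol higher. On end minus start the forecaster said 0.2 kcal/mol, which is 0.8 kcal/mol too low.

Now follow the atoms. C5 and C1 trade places: C5 is on the side of O4 in the starting form, C1 in the final form. In the starting form the torsion angle O4-C3-N7-C5 is about 0°, at the top of the barrier 59°, in the final form about -175°. The torsion angle O4-C3-N7-C1 reads -60° at the top of the barrier, against about -175° in the starting form and about -5° in the final form. At the top of the barrier C5 and C1 straddle the carbonyl plane and lean toward O4.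

Turn next to the bonds at C3. C3-N7 is 1.43 Å at the top of the barrier, against 1.35 Å in the starting form and 1.35 Å in the final form. The guess of 1.43 Å for the axis at the transition state met the computed value. C3-O4 is 1.21 Å at the top of the barrier, against 1.22 Å in the starting form and 1.22 Å in the final form. C3-O6 is 1.35 Å in the starting form, 1.33 Å at the top of the barrier and 1.35 Å in the final form. The angle sum at N7 reads about 330° at the top of the barrier, against 360° in the starting form and 359° in the final form. The tilt about C3-O6, counted from flat, keeps the value about 0° from start to end.

A last word on these figures. The potential imitates ωB97M-V/def2-TZVPD. Read the route with that in mind. Only one of the two paths over the top was calculated.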